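Reading `Fc1ccccc1[CH2:9][C:2][Cl:1]>>Fc1ccccc1/[CH:9]=[CH:2]\[Cl:1]` from the left, C9 bears a benzene ring and C2 bears the chlorine atom Cl1. The ring has one further substituent, a fluorine atom, on the carbon ortho to the one that holds C9. As drawn, from left to right, this step is a 1,2-shift of hydrogen in a singlet carbene.

The reactant, `Fc1ccccc1[CH2:9][C:2][Cl:1]`, is a carbene at C2: that carbon is drawn with two bonds, one to Cl1 and one to C9, and it holds no hydrogen. C9 is a methylene carbon, with two hydrogens, H9 and one unlabelled, beside its bonds to C2 and to the ring. Nothing in the drawing carries a formal charge. The hydrogen that changes its place is H9, which starts on C9 and ends on the neighbouring C2. The H9-C9 bond breaks and the H9-C2 bond forms, between atoms that are directly bonded to each other. The other hydrogen on C9 stays where it is, and the ring stays attached to C9 through the same bond. Cl1 likewise remains on C2, and C2-Cl1 is drawn as a single bond on both sides of the arrow. The fluorine and the bonds of the ring are untouched in the drawn change.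

The product, `Fc1ccccc1/[CH:9]=[CH:2]\[Cl:1]`, is an alkene. C9-C2 rises to a double bond. C9 now bears the ring and one hydrogen, C2 bears Cl1 and the former H9, and the drawing places the ring and Cl1 cis across the new double bond.

On geometries from B3LYP-D3(BJ)/def2-SVP throughout: electronic energies in the gas phase, with barriers from the reactant at its lowest located minimum. From B3LYP/def2-SVP to B3LYP-D3(BJ)/def2-SVP this step's barrier goes from 10.9 kcal/mol to 11.2 kcal/mol: by +0.3 kcal/mol. In its class, 117 steps computed alike, the same change comes to +0.3 kcal/mol in the median and to between 0.0 kcal/mol and +1.3 kcal/mol in eight of ten: this step lies inside that span. Between B3LYP/def2-SVP and B3LYP-D3(BJ)/def2-SVP the class's median move is small, +0.3 kcal/mol: on a next step of this class computed alike it is the allowance that counts: 1.0 kcal/mol around the barrier at B3LYP/def2-SVP with the median added, as in eight of ten or more of these steps. For this step the sum is 11.2 kcal/mol and the barrier at B3LYP-D3(BJ)/def2-SVP 11.2 kcal/mol: 0.0 kcal/mol apart, within the allowance; without the median added the miss is 0.3 kcal/mol; this step is itself among the 117 steps counted.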